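Before any number, what do the structures themselves say? The reactant is `[H]/[O+]=[C:5](/[C-:4]=[NH+:6]\[N-:3]N)[O:1]C`. C5 carries three things: a protonated oxygen drawn with a positive charge, the methoxy oxygen O1, and the carbon C4, which is drawn with a negative charge. C4 is joined to N6, a nitrogen that bears a hydrogen and a positive charge. N6 is joined to N3, drawn with a negative charge and holding an amino group. The product is `C[O:1][N:3](N)[NH:6][C:4]#[C:5]O`. There O1, still carrying its methyl group, sits on N3, while C5 keeps only its hydroxy group and C4.

Two changes of connectivity can be read off directly. N3-O1 forms. O1-C5 breaks. The methoxy group therefore moves from the carbon end of the chain to the nitrogen end, and the atoms O1, C5, C4, N6 and N3 make up a ring of five in the transition state. Between C5 and C4 the drawing goes to a triple bond in the product, while C4-N6 and the bond from C5 to the protonated oxygen each drop from double to single.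

What has to be known? Where do O1 and its two partners stand at the start of the stretch in which the bonds change? Where does the transition state lie, and what do the two bonds look like there? Do the two bonds change as one, or in sequence? How high is the barrier?

Two conventions are needed to make the numbers readable. On energies: unless something else is named, an energy here is an electronic energy at B3LYP-D3(BJ)/def2-SVP in the gas phase, and a barrier is counted from the minimum at the reactant end of the path. On bonding: by bond order is meant the Wiberg bond order in the IAO basis.

The thing to look at near the start is how O1 is placed between C5 and N3. The calculation gives the following: 1% into the stretch of the path in which the bonds change, the electronic energy at B3LYP-D3(BJ)/def2-SVP in the gas phase stands at 18.4 kcal/mol above the minimum at the reactant end of the path; N3-O1 is 2.57 Å long (bond order 0.02), O1-C5 is 1.40 Å long (0.95).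

The next thing to look at is the top of the path, with the same two distances and bond orders around O1. As for its position, the transition state lies at 62% of the stretch of the path in which the bonds change. According to the calculation, 62% into the stretch of the path in which the bonds change, the electronic energy at B3LYP-D3(BJ)/def2-SVP in the gas phase stands at 56.2 kcal/mol above the minimum at the reactant end of the path; N3-O1 is 2.04 Å long (bond order 0.36), O1-C5 is 2.26 Å long (0.19).

That leaves the matter of sequence, which a sceptic wants settled over the whole path and for both bonds at O1. By the calculated bond orders, along the path O1-C5 changes before N3-O1.

Last, the height. For the path itself the calculation gives a barrier in electronic energy above the minimum at the reactant end of the path at B3LYP-D3(BJ)/def2-SVP in the gas phase that comes to 56.2 kcal/mol. What does a second treatment on the same geometries say? It gives a barrier in electronic energy above the minimum at the reactant end of the path at ωB97M-V/def2-TZVP//B3LYP-D3(BJ)/def2-SVP in the gas phase that comes to 58.1 kcal/mol.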